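The forecaster could see the drawn structures, the level, the medium and which bonds change; it could see no number from any calculation. The step as drawn is `c12C[C@@H]([C@@]3(c1cccc2)CCC[N:9]3CCC[CH2:3][Br:4])C#N>>C1CC[N+:9]2([CH2:3]CCC2)[C@@]21c1ccccc1C[C@@H]2C#N.[Br-:4]`. In kind, the step is a cyclisation in which an amine displaces bromide from its own chain. In the reactant, N9 carries a chain of four carbons, and the terminal carbon of that chain, C3, bears Br4. In the product, N9 has a formal positive charge and a new bond to C3, and bromide stands apart as an anion. N9-C3 forms and C3-Br4 breaks.

What has to be known? First, how high the barrier is; second, what lengths the two changing bonds have at the transition state. The forecaster reasoned that turning a neutral molecule into an ion pair in the gas phase should be the main cost. It argued that the transition state would carry much of that separated charge. The good leaving group would not remove that cost. The tether should help by placing the nitrogen lone pair near C3. The forecaster argued that the closure could not reach a collinear arrangement of N9, C3 and Br4, so some cost should remain; it was probably mistaken to see an obstacle in that alignment, as a five-membered closure of this kind lines up well for backside attack. The quaternary carbon next to the nitrogen should raise the barrier slightly. The alkyl groups on the nitrogen should help carry the positive charge, and the remote cyano group should slightly weaken the nitrogen as a nucleophile. The forecaster concluded that these effects should roughly cancel. The forecaster reasoned that the transition state should be late, with bromide leaving before the ionic charge could be stabilized. It expected C3-Br4 to be strongly stretched and N9-C3 to be fairly advanced.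

What can test this? Both energies and geometries rest on OrbMol v2 (a neural network potential). Throughout, barriers start from the reactant-side minimum, as gas-phase electronic energy.

How high, then, is the step? The calculation yields a barrier of 28.3 kcal/mol. The blind guess of 24.0 kcal/mol for the barrier came out 4.3 kcal/mol too low. And how do the products stand against the reactant? The step carries a reaction energy of 9.1 kcal/mol between the path's two minima, with the products still together as an ion pair. One starting conformer underlies the barrier.

What do the two bonds look like? The Wiberg bond orders are those of GFN2-xTB. For the bond that breaks, the optimised structures give C3-Br4 measuring 1.95 Å at the path's reactant end. Beside it stand a C3-Br4 bond order of 0.52 at the saddle and C3-Br4 at 2.52 Å in the transition state. The guess of 2.55 Å for C3-Br4 proved 0.03 Å too long.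

And the bond that forms? The computed geometry gives N9-C3 measuring 1.51 Å at the end of the path. Next to that come an N9-C3 bond order of 0.37 at the transition state and N9-C3 at 1.98 Å at the saddle. The forecast of 2.05 Å for N9-C3 came out 0.07 Å too long. The potential mimics ωB97M-V/def2-TZVPD. The uphill reaction energy belongs to the gas phase. A polar solvent stabilises the ammonium and bromide ions, and there such a ring closure runs downhill.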